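Student: In this allyl shift through a boat-shaped ring, where on the path does the transition state lie, and do the two sigma bonds change one after the other?

Let us begin with what is drawn. The reactant is `CC(=O)N/[CH:4]=[CH:8]/[O:3][CH2:9][CH:1]=[CH2:2]`. An ether oxygen, O3, links two unsaturated pieces. On one side stands a vinyl unit, C8 and C4, and C4 carries the nitrogen of an acetamide group. On the other side stands an allyl group: the methylene C9 on the oxygen, then C1, then the terminal methylene C2. The product is `CC(=O)N[C@@H:4]([CH2:2][CH:1]=[CH2:9])[CH:8]=[O:3]`. Comparing the two drawings, C4-C2 forms and O3-C9 breaks. C8-O3 rises to a double bond, giving an aldehyde, and C9-C1 rises to a double bond as well. C4-C8 drops to a single bond and C1-C2 drops to a single bond. The six reacting atoms make up a ring of six atoms at the transition state, and its shape is a boat.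

What would one expect from the drawings alone? The forecaster reasoned that the six atoms would move through a single cyclic arrangement with no intermediate. It reasoned that the oxygen lone pairs and the nitrogen on C4 would support a partly dissociated arrangement, so the ether bond should lengthen before the new carbon-carbon bond shortens. The forecaster thought that creating a carbonyl group should release much energy, and that this would place the transition state close to the reactant. For the height, the forecaster argued that a boat should cost more than a chair, and that the nitrogen would take a little of that back.

Now we walk the path. Two conventions are needed. For the bonds, charges are IAO charges and bond orders are Wiberg bond orders in the IAO basis. For the energies, barriers are counted from the minimum at the reactant end of the path; unless something else is named they are given in electronic energy, in the gas phase, at B3LYP-D3(BJ)/def2-SVP.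

Look at the ether bond and at the gap between the two carbon termini on the way up: at 24% of the stretch of the path in which the bonds change the electronic energy at B3LYP-D3(BJ)/def2-SVP in the gas phase is 25.2 kcal/mol above the minimum at the reactant end of the path, with C4-C2 at 2.62 Å (bond order 0.12), O3-C9 at 1.84 Å (0.56).

The top of the climb comes next, and the profile shows a barrier in electronic energy above the minimum at the reactant end of the path at B3LYP-D3(BJ)/def2-SVP in the gas phase that comes to 27.2 kcal/mol. A single-point energy on the same geometries yields a barrier in electronic energy above the minimum at the reactant end of the path at ωB97M-V/def2-TZVP//B3LYP-D3(BJ)/def2-SVP in the gas phase that comes to 34.2 kcal/mol. On the height: the blind forecast of 30.0 kcal/mol for the barrier in electronic energy above the minimum at the reactant end of the path at B3LYP-D3(BJ)/def2-SVP in the gas phase lies 2.8 kcal/mol over the calculated value.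

As for where this top stands among the bond changes, the blind forecast that the transition state would be early does not hold: judged by how far the bond changes have come, the transition state is central.

Past the top, look again at the same two distances and their bond orders: at 52% of the stretch of the path in which the bonds change the electronic energy at B3LYP-D3(BJ)/def2-SVP in the gas phase is 25.6 kcal/mol above the minimum at the reactant end of the path, with C4-C2 at 2.35 Å (bond order 0.38), O3-C9 at 2.21 Å (0.19).

That leaves your question on the sequence. The blind forecast that O3-C9 would change before C4-C2 along the path holds: along the path O3-C9 changes before C4-C2.

Concerning the number of stages, the forecast that the path would run in one stage holds: the path runs in one stage.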